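`C1COC([C:3](COC/[CH:5]=[CH:4]/[CH:2]=[CH2:1])=[CH2:8])O1`

Notes to self on one saddle point and the many numbers it can carry.

Two bonds have to be made: C1-C8 forms and C5-C3 forms. No bond is lost outright; the rest is a change of order. C2-C4 rises to a double bond. C1-C2 drops to a single bond, C4-C5 drops to a single bond, and C8-C3 drops to a single bond. The reactant is `[CH2:1]=[CH:2]/[CH:4]=[CH:5]/COC[C:3](=[CH2:8])C1OCCO1`, where a chain of two methylene groups around an oxygen links the two carbons of the future C5-C3 bond. The product is `C1=C[C@H]2COC[C@@]2(C2OCCO2)CC1`: a new six-membered carbocycle shares an edge with a new five-membered ring holding one oxygen, and the ring with two oxygens comes along unchanged as a substituent.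

As drawn, from left to right, this step is an intramolecular Diels-Alder reaction.

What I want to pin down: how high is the barrier, and what becomes of that figure when the kind of energy changes? And what becomes of it when a different level is used on the same structures?

Unless something else is named, an energy here is an electronic energy at ωB97M-V/def2-TZVP on geometries from B3LYP-D3(BJ)/def2-SVP in the gas phase, and a barrier is counted from the reactant at its lowest located minimum. On that footing the saddle point has a barrier of 24.1 kcal/mol in electronic energy above the reactant at its lowest located minimum at ωB97M-V/def2-TZVP//B3LYP-D3(BJ)/def2-SVP in the gas phase.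

Now the kinds of energy, one at a time. With zero-point energy included, the saddle point comes out with a barrier of 24.8 kcal/mol in electronic energy with zero-point energy above the reactant at its lowest located minimum at ωB97M-V/def2-TZVP//B3LYP-D3(BJ)/def2-SVP in the gas phase. Next come the thermal terms, and the saddle point shows a barrier of 23.5 kcal/mol in enthalpy above the reactant at its lowest located minimum at ωB97M-V/def2-TZVP//B3LYP-D3(BJ)/def2-SVP in the gas phase. Moving on to free energy, with every mode harmonic, the entry is a barrier of 27.9 kcal/mol in free energy (harmonic, 1 atm) above the reactant at its lowest located minimum at ωB97M-V/def2-TZVP//B3LYP-D3(BJ)/def2-SVP in the gas phase. Back on the functional of the geometries, going from electronic energy to free energy (harmonic, 1 atm) at B3LYP-D3(BJ)/def2-SVP in the gas phase raises the barrier, counted from the reactant at its lowest located minimum, by 3.9 kcal/mol.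

Then the soft vibrations. The treatment of low modes after Grimme gives each vibration an entropy between that of a harmonic oscillator and that of a free rotor, closer to the rotor the softer the vibration, and leaves zero-point energy and enthalpy harmonic. Applied to this saddle point, it gives a barrier of 26.7 kcal/mol in free energy (low modes after Grimme, 1 atm) above the reactant at its lowest located minimum at ωB97M-V/def2-TZVP//B3LYP-D3(BJ)/def2-SVP in the gas phase. The same comparison on the functional of the geometries reads differently: going from electronic energy to free energy (low modes after Grimme, 1 atm) at B3LYP-D3(BJ)/def2-SVP in the gas phase raises the barrier, counted from the reactant at its lowest located minimum, by 2.7 kcal/mol.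

Last of the kinds is the standard state. The harmonic entry becomes a barrier of 27.9 kcal/mol in free energy (harmonic, 1 M) above the reactant at its lowest located minimum at ωB97M-V/def2-TZVP//B3LYP-D3(BJ)/def2-SVP in the gas phase. The entry with treated low modes becomes a barrier of 26.7 kcal/mol in free energy (low modes after Grimme, 1 M) above the reactant at its lowest located minimum at ωB97M-V/def2-TZVP//B3LYP-D3(BJ)/def2-SVP in the gas phase.

Now the level of theory. Keeping the structures of the saddle point and of the minima on both sides as B3LYP-D3(BJ)/def2-SVP gave them, the barrier in electronic energy above the reactant at its lowest located minimum in the gas phase is 19.1 kcal/mol at B3LYP-D3(BJ)/def2-SVP, 22.0 kcal/mol at B3LYP-D3(BJ)/def2-TZVP, 17.1 kcal/mol at PBE0-D3(BJ)/def2-SVP, 24.4 kcal/mol at ωB97X-D/6-311+G(d,p) and 24.1 kcal/mol at ωB97M-V/def2-TZVP. Each of these can also be written as a step away from the level of the geometries. Going from B3LYP-D3(BJ)/def2-SVP to B3LYP-D3(BJ)/def2-TZVP//B3LYP-D3(BJ)/def2-SVP, in electronic energy in the gas phase, raises the barrier, counted from the reactant at its lowest located minimum, by 2.9 kcal/mol. Going from B3LYP-D3(BJ)/def2-SVP to PBE0-D3(BJ)/def2-SVP//B3LYP-D3(BJ)/def2-SVP, in electronic energy in the gas phase, lowers the barrier, counted from the reactant at its lowest located minimum, by 2.0 kcal/mol. Going from B3LYP-D3(BJ)/def2-SVP to ωB97X-D/6-311+G(d,p)//B3LYP-D3(BJ)/def2-SVP, in electronic energy in the gas phase, raises the barrier, counted from the reactant at its lowest located minimum, by 5.3 kcal/mol.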